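One bond has to be made and one has to be broken in `Br[C:8]1=[CH:4][CH:6]=[CH:7][C@H:9]1[SiH3:2]>>Br[C@@:8]1([SiH3:2])[CH:9]=[CH:7][CH:6]=[CH:4]1`. Si2-C8 forms. Si2-C9 breaks. Both bonds run to the same silicon atom, Si2, so a single silyl group changes carbons and nothing leaves the molecule.

Where does the silyl group start? The ring as drawn has five carbon atoms: C4, C6, C7, C8 and C9. C9 carries the silyl group and one hydrogen, and its other two bonds are single bonds to its ring neighbours C7 and C8. C8 carries the bromine and sits in a double bond to C4. The atom that gives up the silicon and the atom that receives it are directly bonded to each other.

Where does it end? In the product C8 carries both the silyl group and the bromine, and all four of its bonds are single bonds. C9 has one hydrogen and a double bond to C7. The bromine stays on C8 throughout, and each of C4, C6, C7 and C9 keeps its one hydrogen.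

What happens to the double bonds of the ring? The reactant has them at C8-C4 and C6-C7, and the product has them at C9-C7 and C4-C6. So C8-C4 drops to a single bond and C6-C7 drops to a single bond, and C9-C7 rises to a double bond and C4-C6 rises to a double bond.

How are these four ring bonds arranged? They form an unbroken chain that runs from C9 through C7, C6 and C4 to C8, with the two atoms that exchange the silicon at its ends. Along that chain, bonds that gain double-bond character alternate with bonds that lose it. Reactant and product are both neutral five-membered rings with two double bonds.

No structure was relaxed in a solvent: each number there rests on single points at the gas-phase geometries and is set against the gas phase; energies are electronic, at B3LYP-D3(BJ)/def2-SVP, the barrier counted from the minimum at the reactant end of the path; 0.5 kcal/mol or less counts as about the same.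

For this shift of the silyl group the calculation finds a barrier of 17.6 kcal/mol in the gas phase.

In the conductor-like model acetonitrile leaves the barrier unchanged to the tenth of a kcal/mol and toluene leaves it unchanged to the tenth of a kcal/mol: both count as about the same as in the gas phase.

In SMD acetonitrile raises the barrier by 0.1 kcal/mol and toluene leaves it unchanged to the tenth of a kcal/mol: both count as about the same as in the gas phase.

For each solvent the two continuum models, the conductor-like one and SMD, give barriers within 0.5 kcal/mol of each other.

The charges are IAO charges.

The labelled atoms are the silicon Si2 and the five ring carbons C4, C6, C7, C8 and C9; at them Si2-C8 forms, Si2-C9 breaks, C9-C7 and C4-C6 rise to double bonds, and C8-C4 and C6-C7 drop to single bonds.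

Signs aside, the labelled atoms bear about as much charge at the transition state as at the reactant end of the path.

Take 100 steps computed alike whose labelled atoms bear about as much charge, signs aside, at the transition state: acetonitrile in the conductor-like model lowers the barrier in 51 of them, leaves it about the same in 33 and raises it in 16; this step is among the 33 with about the same barrier; in SMD acetonitrile leaves this step's barrier about the same.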